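Two bridged lactones on one frame are compared here. The methoxy member is drawn as `CO[C@@:2]12[CH:11]=[CH:3][C@@H:4]([C:9](=O)[O:7]1)[CH:6]=[C:5]2C(F)(F)F`. Its C2 carries the methoxy group and the ring oxygen O7, its C5, the neighbour of C2, carries a trifluoromethyl group, and the carbonyl carbon C9 links O7 to the other bridgehead, C4. The second member, `O=[C:9]1[C@H:4]2[CH:3]=[CH:11][C@@:2](C(F)(F)F)([O:7]1)[C:5](C(F)(F)F)=[CH:6]2`, has a trifluoromethyl group on C2 in place of the methoxy group; the rest of the drawing is unchanged. In the reaction `CO[C@@:2]12[CH:11]=[CH:3][C@@H:4]([C:9](=O)[O:7]1)[CH:6]=[C:5]2C(F)(F)F>>CO[c:2]1[cH:11][cH:3][cH:4][cH:6][c:5]1C(F)(F)F.O=[C:9]=[O:7]`, C4-C9 and C2-O7 break, carbon dioxide leaves, and the six-membered carbon ring remains as `CO[c:2]1[cH:11][cH:3][cH:4][cH:6][c:5]1C(F)(F)F`. The group that varies stands on C2, the atom at one end of the breaking bond C2-O7.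

From the structures alone, the forecaster reasoned that C2-O7 would be the weaker bond and would run ahead in the transition state. It expected partial positive charge to build up at C2. A methoxy group should stabilise that charge through its lone pairs, and it should also loosen the neighbouring carbon-oxygen bond before the reaction begins. A trifluoromethyl group on C2 should destabilise that charge by withdrawing electron density. The forecaster concluded that the methoxy member would have the lower barrier by a clear gap.

What follows is electronic energy at ωB97M-V/def2-TZVP on geometries from B3LYP-D3(BJ)/def2-SVP in the gas phase wherever nothing else is named, with each barrier counted from the reactant at its lowest located minimum. On the direction of the effect, the blind forecast that the methoxy member would have the lower barrier holds: the barrier in electronic energy above the reactant at its lowest located minimum at ωB97M-V/def2-TZVP//B3LYP-D3(BJ)/def2-SVP in the gas phase for the methoxy member, 10.9 kcal/mol, is lower than that for the trifluoromethyl member, 20.9 kcal/mol. The blind forecast of 4.0 kcal/mol for the gap by which the methoxy member would lie below the other, both barriers taken in electronic energy above the reactant at its lowest located minimum at ωB97M-V/def2-TZVP//B3LYP-D3(BJ)/def2-SVP in the gas phase, came out 6.0 kcal/mol too small. Between the two members, the barrier in electronic energy above the reactant at its lowest located minimum at ωB97M-V/def2-TZVP//B3LYP-D3(BJ)/def2-SVP in the gas phase of the methoxy member lies 10.0 kcal/mol below that of the trifluoromethyl member.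

The transition states come next. The bond to ask about next is C2-O7, which ends on the changed atom. C2-O7 at the transition state of the trifluoromethyl member, 1.90 Å, and that bond at the transition state of the methoxy member, 1.91 Å, are about the same. At C4, the other bridgehead, C4-C9 at the transition state of the trifluoromethyl member, 1.78 Å, is longer than that bond at the transition state of the methoxy member, 1.68 Å. Bond orders are Wiberg bond orders in the IAO basis, at B3LYP-D3(BJ)/def2-SVP. Counted over both breaking bonds, the mean share of their change in bond order that the two breaking bonds have made at the transition state of the trifluoromethyl member, 40%, is larger than that at the transition state of the methoxy member, 34%. For the methoxy member alone, at the transition state of the methoxy member, C4-C9 is less advanced than C2-O7. Along the path, the transition state of the methoxy member is early, while the transition state of the trifluoromethyl member is central. On how evenly the two bonds change, the synchronicity at the transition state of the methoxy member, 0.56, is smaller than that at the transition state of the trifluoromethyl member, 0.79. The step ends at the two separate products, and there the reaction energy in electronic energy between the separate, relaxed molecules of the two sides at ωB97M-V/def2-TZVP//B3LYP-D3(BJ)/def2-SVP in the gas phase for the methoxy member, -43.0 kcal/mol, is higher than that for the trifluoromethyl member, -45.7 kcal/mol.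

Does the barrier go along with a bond distance at the transition state?

In this pair the lower barrier in electronic energy above the reactant at its lowest located minimum at ωB97M-V/def2-TZVP//B3LYP-D3(BJ)/def2-SVP in the gas phase goes with the shorter C4-C9 distance at the transition state.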